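`[RhH:6]<-1(<-[CH:3](c2n([C@@H]3O[C@H](CO)[C@@H](O)[C@H]3O)c([nH]c(c2)=O)=O)=[CH2:4]1)(<-[P:5](C1CCCCC1)(C1CCCCC1)C1CCCCC1)(<-[C-]#[O+])<-[C-:1]#[O+]>>[Rh:6]([C@H:3](c1n(c([nH]c(c1)=O)=O)[C@H]1[C@@H]([C@@H]([C@H](O1)CO)O)O)[CH3:4])(<-[C-]#[O+])(<-[P:5](C1CCCCC1)(C1CCCCC1)C1CCCCC1)<-[C-:1]#[O+]` You asked how tall the barrier of this step is, and the answer begins with a walk along the drawing. Start at the hydroxymethyl arm of the sugar, a five-membered ring with one ring oxygen and two hydroxyl groups. The sugar carbon beside that oxygen holds a nitrogen of a six-membered uracil ring, which has two carbonyl groups and a second nitrogen carrying hydrogen. The ring carbon next to the sugar-bearing nitrogen carries C3, and C3 is double-bonded to the terminal carbon C4. Together those two carbons hold Rh6 side-on, and that brings us to the metal. At the start Rh6 carries tricyclohexylphosphine and two carbon monoxide ligands. H6 completes the set as the hydride on the metal. What happens here is a hydride shift from rhodium to the end carbon of a bound alkene. By the drawing, C4-H6 forms, and Rh6-H6 and Rh6-C4 break. The alkene starts turned across the bond from Rh6 to H6 and must line up on the way. Behind structures and energies stands the neural network potential OrbMol v2. One arrangement of the ligands was computed.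

A forecaster worked first, given the drawing, the type of step and a note on the start, and no number. It judged the metal saturated and reasoned that swinging the alkene into place would cost some back-donation, with the carbon monoxide ligands already competing for that density, leaving a barrier made of rotation and hydrogen transfer together. It took shifts to a terminal carbon as easy, and it thought the electron-poor uracil ring would make C4 only moderately receptive while helping the growing Rh6-C3 bond. Against that, it weighed the burden of putting a ring-bearing secondary carbon on the metal beside the large phosphine and the sugar, and it settled on a moderate barrier. For the end it pictured an unsaturated alkyl, where the lost alkene donation and the strong metal-hydrogen bond were offset by the new carbon-hydrogen bond, with a weak contact from the new methyl group recovering some energy, and it called the step slightly uphill. At the transition state it kept the hydrogen firmly held by the metal, with the transfer to C4 still early.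

Now the calculation. OrbMol v2 was fitted to ωB97M-V/def2-TZVPD, and a small network taught at this level on like steps corrected the electronic energies. Zero-point energy is missing from the electronic energies, and a hydrogen moves in this step. Barriers start from the starting form, in gas-phase electronic energy. The answer to your question is a barrier of 16.1 kcal/mol. The path was traced from one starting conformer. On the barrier the forecaster offered 12.0 kcal/mol, which is 4.1 kcal/mol too low. Counted from the start, the final form is 6.6 kcal/mol lower, which leaves 22.7 kcal/mol for the reverse step. The guess of 2.0 kcal/mol for the end minus the start ended up 8.6 kcal/mol too high.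

Now follow the hydrogen from the metal to the carbon. Rh6-H6 runs from 1.55 Å at the start to 1.61 Å at the transition state. On Rh6-H6 in the transition structure the forecaster named 1.64 Å, which is 0.03 Å too long. At the transition state C4-H6 is 1.61 Å, at the end 1.09 Å. The guess for C4-H6 in the transition structure, 1.70 Å, ended up 0.09 Å too long. Last comes the frame around the moving hydrogen. At the saddle point Rh6-C4 stands at 2.26 Å. At the transition state C3-C4 comes to 1.42 Å; it is 1.41 Å at the start and 1.54 Å at the end. Rh6-P5 moves from 2.44 Å at the start to 2.36 Å at the saddle. At the saddle point the angle C3-Rh6-H6 comes to 78°.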